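The bonds that have to be made and broken are read from the labelled reaction `C/C(CC#N)=[C:7]1\[CH2:3][C:1](=O)[O:2]1>>CC(CC#N)=[C:7]=[O:2].O=[C:1]=[CH2:3]`. As drawn, from left to right, this step is a [2+2] cycloreversion of a 4-alkylidene beta-lactone to two ketenes. Two bonds break, C3-C7 and C1-O2, and the drawing shows no new link between atoms that start apart. C3-C1 rises to a double bond, and O2-C7 rises to a double bond. The reactant, `C/C(CC#N)=[C:7]1\[CH2:3][C:1](=O)[O:2]1`, is a four-membered ring made of C7, C3, C1 and O2, read in that sequence round the ring. C1 is the carbonyl carbon of a cyclic ester: it bears an oxygen outside the ring by a double bond, and it is joined to the ring oxygen O2 and to the ring methylene carbon C3. O2 links C1 to C7, so the ring oxygen stands between the carbonyl carbon and an alkene carbon. C3 bears two hydrogens and joins C1 to C7. C7 carries no hydrogen: its two ring bonds go to C3 and O2, and its remaining bond is a double bond out of the ring to an unlabelled carbon. That unlabelled carbon bears a methyl group and a cyanomethyl group, and neither group holds a reacting atom. Of the four ring atoms, C1 and C3 end in `[CH2:3]=[C:1]=O`, the unsubstituted ketene, where C3 bears its two hydrogens and a double bond to C1, and C1 holds double bonds to C3 and to its carbonyl oxygen. C7 and O2 end in `CC(=[C:7]=[O:2])CC#N`, where C7 holds double bonds to O2 and to the carbon with the methyl and cyanomethyl groups. Both barriers are electronic energies in the gas phase, counted from the reactant at its lowest located minimum, on geometries from B3LYP-D3(BJ)/def2-SVP. The barrier of this step: 49.8 kcal/mol at B3LYP/def2-SVP; 48.6 kcal/mol at B3LYP-D3(BJ)/def2-SVP; the move, -1.2 kcal/mol. That move has a median of -1.3 kcal/mol in its class (42 steps computed alike) and runs from -1.9 kcal/mol to -1.0 kcal/mol in eight of ten: this step lies inside that span. A next step of this class computed alike: its barrier at B3LYP/def2-SVP plus the class's median, give or take 0.6 kcal/mol, is what to expect at B3LYP-D3(BJ)/def2-SVP: it held in eight of ten or more of these steps. This step's own sum, 48.5 kcal/mol, misses its barrier at B3LYP-D3(BJ)/def2-SVP by 0.1 kcal/mol: within the allowance; without the median added the miss is 1.2 kcal/mol; this step is one of the 42 steps counted.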